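`FC(F)(F)c1ccc([N:9]=[N+:5]=[N-:6])cc1.C[C:4]#[CH:2]`

An aryl ring sits on N9 of the azide and a methyl group on C4 of the alkyne, while C2 at the other alkyne end bears a hydrogen atom: `FC(F)(F)c1ccc([N:9]=[N+:5]=[N-:6])cc1.C[C:4]#[CH:2]>>C[c:4]1[n:9](-c2ccc(C(F)(F)F)cc2)[n:5][n:6][cH:2]1`. The step drawn here, read from left to right, is a 1,3-dipolar cycloaddition of an azide to an alkyne. In `[N-:6]=[N+:5]=[N:9]c1ccc(C(F)(F)F)cc1` the aryl ring is a benzene ring with a trifluoromethyl group para to the carbon that carries N9. The azide itself is an unbranched chain of three nitrogen atoms, drawn with a double bond between N9 and N5 and another between N5 and N6. N5 carries a formal positive charge and N6 a formal negative charge. N6 is the end of the chain and bears no substituent. In `[CH:2]#[C:4]C` a triple bond joins C4 and C2, and the methyl group makes the two alkyne ends different. Two bonds form in this step. N9-C4 forms between the nitrogen that bears the aryl ring and the carbon that bears the methyl group. N6-C2 forms between the end of the azide chain and the carbon that bears the hydrogen atom. N9-N5 drops to a single bond, and C4-C2 drops from a triple to a double bond. The product `C[c:4]1[cH:2][n:6][n:5][n:9]1-c1ccc(C(F)(F)F)cc1` holds a new five-membered ring of three nitrogen and two carbon atoms, closed through these two new bonds and drawn with no formal charges. In that ring N9 bears the aryl group, C4 the methyl group and C2 the hydrogen atom, so the aryl and methyl groups stand on neighbouring ring atoms. The geometries come from B3LYP-D3(BJ)/def2-SVP; the barriers, electronic energies in the gas phase, count from the separated molecules. At M06-2X/def2-TZVP this step's barrier is 22.8 kcal/mol, at ωB97M-V/def2-TZVP 20.2 kcal/mol: a move by -2.6 kcal/mol. Over 125 steps of the class, computed alike, that change has a median of -2.7 kcal/mol; its middle eight tenths run from -3.2 kcal/mol to -2.3 kcal/mol: this step lies inside that span. Add the class's median to a barrier at M06-2X/def2-TZVP: in eight of ten or more of these steps the sum lay within 0.5 kcal/mol of the barrier at ωB97M-V/def2-TZVP; on a next step of the class allow for as much. Tried on this step: 20.1 kcal/mol expected, 20.2 kcal/mol found at ωB97M-V/def2-TZVP: off by 0.1 kcal/mol, inside the allowance.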